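The problem as it is set: the reaction is `C=[C:6]([N:7](C(C)=O)[NH2:9])[CH2:5]C>>C[CH3:5].[H]/[N:9]=[N+:7](\C(C)=O)[C-:6]=C`, in which the reactant `C=C(CC)N(N)C(C)=O` gives up ethane, `CC`, and leaves `[H]/N=[N+](/[C-]=C)C(C)=O`. How high is the barrier of this step, and what is its reaction energy? On the convention: energies are given in electronic energy at B3LYP-D3/TZVP in the gas phase, unless something else is named, and a barrier is counted from the reactant as the data set optimised it on its own. The saddle point and the energies, at B3LYP-D3/TZVP, come from the RGD1 data set, which assigned the saddle point to this reaction with a trained classifier and reports no path followed from it at a DFT level; ours, on the data set's geometries, are the bond orders and charges, at B3LYP-D3(BJ)/def2-SVP.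

The solution begins with the drawn structures. In the reactant, C6 is an alkene carbon that carries the ethyl group through C5 and the amide nitrogen N7. N7 bears the acetyl group and the amino nitrogen N9, and H9 is one of the hydrogens on N9. In the products, the former H9 sits on C5 and ethane is a molecule of its own. So C5-H9 forms, C5-C6 breaks and N9-H9 breaks. The other fragment is drawn with a double bond between N7 and N9, a formal positive charge on N7 and a formal negative charge on C6. The atoms H9, N9, N7, C6 and C5 are the ones that react, and at the saddle point they form a ring of five atoms.

What would one expect from the structures alone? The forecaster reasoned that ethane is a poor fragment to expel, because an unpolarised carbon-carbon single bond has to be given up. It thought that moving a hydrogen from nitrogen to a plain primary carbon would be costly as well. The forecaster judged that the acetyl group would do little for the positive charge on N7, and, mistakenly, that the negative carbon would get help only from the neighbouring alkene (C6 is itself part of that alkene, and is stabilised by the adjacent positive N7). It therefore expected a product lying above the reactant and a high barrier of the kind it associated with hard fragmentations that expel an alkane. For the geometry, the forecaster pictured a symmetric hydrogen transfer, so the new bond to carbon should be partly made. It expected the carbon-carbon bond to be considerably stretched.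

Now the height of the climb. The calculation gives a barrier of 92.8 kcal/mol in electronic energy at B3LYP-D3/TZVP in the gas phase (above the reactant as the data set optimised it on its own). On this barrier: the blind forecast of 50.0 kcal/mol for the barrier in electronic energy at B3LYP-D3/TZVP in the gas phase (above the reactant as the data set optimised it on its own) was 42.8 kcal/mol too low. For the two sides set against each other, the calculation gives a reaction energy in electronic energy at B3LYP-D3/TZVP in the gas phase (between the molecules of the two sides, each as the data set optimised it on its own) that comes to 70.2 kcal/mol. For the way back, ethane adding to the charged fragment, it gives a reverse barrier in electronic energy at B3LYP-D3/TZVP in the gas phase (above the separate products, each as the data set optimised it on its own) that comes to 22.6 kcal/mol.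

Next, what does the five-atom ring look like at the saddle point? The calculated geometry has lengths of 1.32 Å for C5-H9 and 2.32 Å for C5-C6 and 1.38 Å for N9-H9 at the transition state. On the new bond to hydrogen: the forecast of 1.45 Å for C5-H9 was 0.13 Å too long, which counts as a hit. On the bond to the ethyl group: the forecast of 2.15 Å for C5-C6 was 0.17 Å too short.

How far has each bond changed there? A word on the measures: charges are IAO charges and bond orders are Wiberg bond orders in the IAO basis, at B3LYP-D3(BJ)/def2-SVP on the data set's geometries. On the hydrogen's two bonds: C5-H9 has made 53% of its change in bond order at the transition state, and N9-H9 has made 56% of its change in bond order. On the carbon-carbon bond: C5-C6 has made 68% of its change in bond order. Over the set, the three forming and breaking bonds have made 59% of their change in bond order on average, and the saddle point is central. The two bonds in the ring that stay in place come out as N7-C6 with a bond order of 1.28 at the transition state and N7-N9 with a bond order of 1.15. The charges answer where the electrons sit around the moving hydrogen: the calculation gives C5 with a charge of -0.38 e, H9 with a charge of 0.19 e and N9 with a charge of -0.45 e.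

Answer: a barrier of 92.8 kcal/mol in electronic energy at B3LYP-D3/TZVP in the gas phase (above the reactant as the data set optimised it on its own); a reaction energy of 70.2 kcal/mol in electronic energy at B3LYP-D3/TZVP in the gas phase (between the molecules of the two sides, each as the data set optimised it on its own).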